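`c1ccc([N+:5](=[CH2:4])[O-:3])cc1.FC(F)(F)[CH:8]=[CH2:7]>>FC(F)(F)[C@@H:8]1[O:3][N:5](c2ccccc2)[CH2:4][CH2:7]1`

`COC(=O)C[N+:5](=[CH2:4])[O-:3].FC(F)(F)[CH:8]=[CH2:7]>>COC(=O)C[N:5]1[CH2:4][CH2:7][C@H:8](C(F)(F)F)[O:3]1`

The pair shown is made of two reactions of a single class: each time, from left to right as drawn, a 1,3-dipolar cycloaddition of a nitrone to an alkene.

The two reactions differ in one group, the one on N5: the phenyl member has a phenyl ring there, the (methoxycarbonyl)methyl member a (methoxycarbonyl)methyl group. On the left-hand side of each reaction stand two separate molecules. One is the nitrone, in which N5 carries a formal positive charge, O3 a formal negative charge, and a double bond joins N5 to the methylene carbon C4. The other is an alkene with the double bond C7-C8, where C7 is a terminal methylene carbon and C8 bears the trifluoromethyl group. On the right-hand side stands one neutral molecule with a five-membered ring, made up of O3, N5, C4, C7 and C8 in that order around the ring. The right-hand side has two bonds that the left-hand side has not: C4-C7 forms between the two carbon ends, and O3-C8 forms between the oxygen and the carbon bearing the trifluoromethyl group. No bond is lost outright: C4-N5 drops to a single bond, C7-C8 drops to a single bond, and the formal charges on N5 and O3 are gone. The changed group stands on N5 on each side, and N5 is an atom of the bond C4-N5 and of the new ring. In the phenyl member a ring carbon of the phenyl group is bonded directly to N5. In the (methoxycarbonyl)methyl member a methylene carbon is bonded to N5, and the ester group stands on that carbon, one atom away from N5.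

Either member's reaction energy is a difference between the separate, relaxed molecules of the two sides: right-hand side less left-hand side; a difference of 1.0 kcal/mol or less is too close to call; above that, the lower reaction energy is the more negative or less positive one; only the kind of energy changes; level and medium stay B3LYP-D3(BJ)/def2-SVP and the gas phase; the structures of reactants and products were optimised once, at B3LYP-D3(BJ)/def2-SVP, and their harmonic frequencies come from that level too; free energy is meant at 298.15 K, with each molecule as an ideal gas at 1 atm; two molecules end as one in both reactions: translation and rotation are given up for vibration, a loss of entropy that the free energy counts and the electronic energy does not.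

The phenyl member has a reaction energy of -38.6 kcal/mol in electronic energy, the (methoxycarbonyl)methyl member one of -36.6 kcal/mol; the phenyl member's reaction energy is the lower of the two, by 2.0 kcal/mol.

In free energy the reaction energy of the phenyl member is -20.8 kcal/mol and that of the (methoxycarbonyl)methyl member -19.4 kcal/mol: a difference of 1.4 kcal/mol, and the phenyl member lies lower.

The difference, the (methoxycarbonyl)methyl member's reaction energy less the phenyl member's, is itself a reaction energy: that of a formal exchange, the (methoxycarbonyl)methyl member's reaction run forwards and the phenyl member's run backwards.

On going from electronic energy to free energy the reaction energy of the phenyl member shifts by +17.8 kcal/mol, the one of the (methoxycarbonyl)methyl member by +17.2 kcal/mol; that takes the difference from +2.0 kcal/mol to +1.4 kcal/mol: a change of 0.6 kcal/mol.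

Within the class (542 counted pairs from 654 reactions), this change of the kind of energy shifts a reaction energy by 17.4 kcal/mol and the difference within a pair by 0.5 kcal/mol, median sizes; in eight pairs out of ten the difference changes by at most 1.0 kcal/mol; ranking is possible in electronic energy for 389 pairs: in free energy the ranking comes out the same in 361, opposite in none, too close to call in 28; this pair is one of the pairs counted for the class.

Given a further pair from this class, estimate the difference in free energy by the one in electronic energy; eight times out of ten the two lie within 1.0 kcal/mol; the lower member stays the lower in 361 of 389 pairs that can be ranked; single reaction energies are shifted at least twice as much, 17.4 kcal/mol against 0.5 kcal/mol in the median; what is measured is the change of the kind of energy, not the error of the harmonic treatment.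

Carried over unchanged, this pair's difference would be off by 0.6 kcal/mol, within the 1.0 kcal/mol allowed; the phenyl member stays the lower member, in electronic energy and in free energy.

How often such an estimate holds was counted on some computed cases of the class; for further cases it may hold less often.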